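`C[S:3]CC1OCCO1.C[CH:4](C)[Cl:2]`

The sulfur S3 carries a methyl group and a methylene group. That methylene group is bonded to a five-membered ring with two oxygen atoms. The carbon C4 of the other molecule carries two methyl groups, one hydrogen and the chlorine Cl2. The reaction as drawn is `C[S:3]CC1OCCO1.C[CH:4](C)[Cl:2]>>C[S@@+:3](CC1OCCO1)[CH:4](C)C.[Cl-:2]`. The step drawn here, read from left to right, is a bimolecular alkylation of a sulfide by an alkyl halide to a sulfonium salt. The S3-C4 bond forms and the C4-Cl2 bond breaks. Two neutral molecules go in; a cation with a positive sulfur and a chloride anion come out.

What should such a pair of molecules do? The forecaster pictured the lone pair on S3 attacking C4 from the side opposite the chlorine. It judged the sulfur a neutral and only moderately strong nucleophile. It reasoned that the two methyl groups on C4 would push the barrier above that of a methyl or primary substrate. The forecaster thought chloride an adequate leaving group. It argued that departure as a bare anion would be costly even in a polar continuum. The forecaster concluded that the barrier would be set by these features together.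

What of the far end of the step? The forecaster reasoned that the continuum would stabilize both ions. It argued that the charge separation would still cost more than the new carbon-sulfur bond would return. The product side should then lie above the reactants.

How high does the barrier come out? The level is ωB97M-V/def2-TZVP//B3LYP-D3(BJ)/ma-def2-SVP (with p functions on hydrogen) in a conductor-like polarizable continuum model of acetonitrile and the energies are given in electronic energy, unless something else is named; a barrier is counted from the separated molecules; the geometries were optimised in that medium too. The calculation finds a barrier in electronic energy above the separated molecules at ωB97M-V/def2-TZVP//B3LYP-D3(BJ)/ma-def2-SVP (with p functions on hydrogen) in a conductor-like polarizable continuum model of acetonitrile that comes to 21.8 kcal/mol. The blind forecast of 29.0 kcal/mol for the barrier in electronic energy above the separated molecules at ωB97M-V/def2-TZVP//B3LYP-D3(BJ)/ma-def2-SVP (with p functions on hydrogen) in a conductor-like polarizable continuum model of acetonitrile lies 7.2 kcal/mol over the calculated value.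

What does that barrier become when the kind of energy changes and the saddle point stays where it stands? The first move away from the bare energy leads to a barrier in electronic energy with zero-point energy above the separated molecules at ωB97M-V/def2-TZVP//B3LYP-D3(BJ)/ma-def2-SVP (with p functions on hydrogen) in a conductor-like polarizable continuum model of acetonitrile that comes to 21.7 kcal/mol. Going from electronic energy to electronic energy with zero-point energy at B3LYP-D3(BJ)/ma-def2-SVP (with p functions on hydrogen) in a conductor-like polarizable continuum model of acetonitrile moves the barrier, counted from the separated molecules, by 0.1 kcal/mol, which counts as about the same. Next in line stands a barrier in enthalpy above the separated molecules at ωB97M-V/def2-TZVP//B3LYP-D3(BJ)/ma-def2-SVP (with p functions on hydrogen) in a conductor-like polarizable continuum model of acetonitrile that comes to 22.2 kcal/mol. Going from electronic energy to enthalpy at B3LYP-D3(BJ)/ma-def2-SVP (with p functions on hydrogen) in a conductor-like polarizable continuum model of acetonitrile moves the barrier, counted from the separated molecules, by 0.4 kcal/mol, which counts as about the same. Free energy comes after that, and for it the calculation reaches a barrier in free energy (harmonic, 1 atm) above the separated molecules at ωB97M-V/def2-TZVP//B3LYP-D3(BJ)/ma-def2-SVP (with p functions on hydrogen) in a conductor-like polarizable continuum model of acetonitrile that comes to 33.8 kcal/mol. Going from electronic energy to free energy (harmonic, 1 atm) at B3LYP-D3(BJ)/ma-def2-SVP (with p functions on hydrogen) in a conductor-like polarizable continuum model of acetonitrile raises the barrier, counted from the separated molecules, by 12.0 kcal/mol. A different treatment of the low modes yields a barrier in free energy (low modes after Grimme, 1 atm) above the separated molecules at ωB97M-V/def2-TZVP//B3LYP-D3(BJ)/ma-def2-SVP (with p functions on hydrogen) in a conductor-like polarizable continuum model of acetonitrile that comes to 34.3 kcal/mol. The standard state of a free energy names the concentration, or the pressure, at which every dissolved species is taken to stand. Back with the harmonic treatment, the other standard state gives a barrier in free energy (harmonic, 1 M) above the separated molecules at ωB97M-V/def2-TZVP//B3LYP-D3(BJ)/ma-def2-SVP (with p functions on hydrogen) in a conductor-like polarizable continuum model of acetonitrile that comes to 31.9 kcal/mol. With both changes in place, the calculation arrives at a barrier in free energy (low modes after Grimme, 1 M) above the separated molecules at ωB97M-V/def2-TZVP//B3LYP-D3(BJ)/ma-def2-SVP (with p functions on hydrogen) in a conductor-like polarizable continuum model of acetonitrile that comes to 32.4 kcal/mol. Going from electronic energy to free energy (low modes after Grimme, 1 M) at B3LYP-D3(BJ)/ma-def2-SVP (with p functions on hydrogen) in a conductor-like polarizable continuum model of acetonitrile raises the barrier, counted from the separated molecules, by 10.6 kcal/mol.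

How far does the number move when only the method changes? The structures stay as they are for this comparison, and only the energies are worked out anew. The barrier in electronic energy above the separated molecules in a conductor-like polarizable continuum model of acetonitrile, always with the saddle point and the minima on both sides as optimised at B3LYP-D3(BJ)/ma-def2-SVP (with p functions on hydrogen), comes to 12.9 kcal/mol at B3LYP-D3(BJ)/ma-def2-SVP (with p functions on hydrogen), 16.0 kcal/mol at B3LYP-D3(BJ)/def2-TZVP, 20.7 kcal/mol at PBE0-D3(BJ)/def2-TZVP, 22.0 kcal/mol at ωB97X-D/def2-TZVP and 21.8 kcal/mol at ωB97M-V/def2-TZVP.

Where does the step lead? The path closes with a reaction energy in electronic energy between the minima at the two ends of the path at ωB97M-V/def2-TZVP//B3LYP-D3(BJ)/ma-def2-SVP (with p functions on hydrogen) in a conductor-like polarizable continuum model of acetonitrile that comes to 0.8 kcal/mol. The same two ends also carry a reaction energy in electronic energy between the minima at the two ends of the path at B3LYP-D3(BJ)/ma-def2-SVP (with p functions on hydrogen) in a conductor-like polarizable continuum model of acetonitrile that comes to -3.3 kcal/mol. The two sides taken apart show a reaction energy in electronic energy between the separate, relaxed molecules of the two sides at ωB97M-V/def2-TZVP//B3LYP-D3(BJ)/ma-def2-SVP (with p functions on hydrogen) in a conductor-like polarizable continuum model of acetonitrile that comes to 0.9 kcal/mol. The blind forecast of 9.0 kcal/mol for the reaction energy in electronic energy between the separate, relaxed molecules of the two sides at ωB97M-V/def2-TZVP//B3LYP-D3(BJ)/ma-def2-SVP (with p functions on hydrogen) in a conductor-like polarizable continuum model of acetonitrile lies 8.1 kcal/mol over the calculated value.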